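`Fc1c(F)c(F)c([C@@:9]23[CH:10]=[CH:1][C@@H:5]([CH:2]=[CH:7]2)[CH2:11][CH2:3]3)c(F)c1F`

Notes for later, drawing first. At C9, a bridgehead of the bicyclic reactant, sits a pentafluorophenyl group; at C5, the opposite bridgehead, sits a single hydrogen; C3 and C11, next to them, are methylene carbons. The step as drawn: `Fc1c(F)c(F)c([C@@:9]23[CH:10]=[CH:1][C@@H:5]([CH:2]=[CH:7]2)[CH2:11][CH2:3]3)c(F)c1F>>Fc1c(F)c(F)c(-[c:9]2[cH:10][cH:1][cH:5][cH:2][cH:7]2)c(F)c1F.[CH2:11]=[CH2:3]`.

As drawn, from left to right, this step is a retro-Diels-Alder loss of an alkene from a bicyclooctadiene to an arene.

The left side is one molecule, `Fc1c(F)c(F)c([C@:9]23[CH:7]=[CH:2][C@H:5]([CH:1]=[CH:10]2)[CH2:11][CH2:3]3)c(F)c1F`: three two-carbon bridges span the two bridgeheads, two of them carrying a carbon-carbon double bond and the third saturated. The right side holds two molecules: the biaryl `Fc1c(F)c(F)c(-[c:9]2[cH:10][cH:1][cH:5][cH:2][cH:7]2)c(F)c1F`, a benzene ring joined to the pentafluorophenyl ring, and ethene, `[CH2:11]=[CH2:3]`. C9-C3 breaks, and C5-C11 breaks. No new pair of atoms is bonded on the product side. Ethene is the saturated bridge set free, and C11-C3 rises to a double bond. The carbons C9, C10, C1, C5, C2 and C7 make up the benzene ring of the biaryl. C9-C10, C9-C7, C1-C5 and C5-C2 are drawn single on the left and gain double-bond character as ring bonds on the right. C10-C1 and C2-C7 are drawn double on the left and stand as ring bonds of that benzene ring on the right. On the product side, C9 is the ring carbon that joins the two rings, and C5 stands para to it.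

The class is one in which one molecule becomes two; both reaction energies are differences between the separate, relaxed molecules of the two sides, product side less reactant side; energies, geometries and harmonic frequencies alike come from B3LYP-D3(BJ)/def2-SVP, gas phase; free energies are for ideal gases at 298.15 K, each species at 1 atm. This step's reaction energy: -7.6 kcal/mol in electronic energy, -23.7 kcal/mol in free energy; the correction is -16.1 kcal/mol. -13.6 kcal/mol is the entropy term by itself: splitting one molecule into two trades vibration for translation and rotation; the remaining -2.5 kcal/mol of the correction comes from zero-point energy and thermal enthalpy. Whatever the class, over 8,144 computed steps in which one molecule becomes two, the largest with 24 non-hydrogen atoms, the middle one of the corrections is -15.1 kcal/mol; four in five stay between -17.1 kcal/mol and -13.3 kcal/mol; without a class to go by, the estimate is the electronic reaction energy less 15.1 kcal/mol, give or take 2.0 kcal/mol. That margin comes from the steps counted, most of which lose a small molecule, and does not hold for every class: many steps that split a molecule take off about 18 kcal/mol. Counting this class alone, 149 steps give a median correction of -16.5 kcal/mol, four in five between -17.0 kcal/mol and -15.8 kcal/mol; this step lies inside that range. The class's rule gives a further step's reaction energy in free energy as its electronic reaction energy less 16.5 kcal/mol, give or take 0.7 kcal/mol (how far that range reaches from its median); a margin here is on the correction alone, not on the reaction energy's own accuracy. This step by the coarser rule: -22.7 kcal/mol, against -23.7 kcal/mol from the calculation, a gap of 1.0 kcal/mol, inside that rule's margin of 2.0 kcal/mol. The class's rule on this step: -7.6 kcal/mol less 16.5 kcal/mol gives -24.1 kcal/mol, 0.4 kcal/mol from the computed -23.7 kcal/mol, inside the class's margin of 0.7 kcal/mol; on this step the class's rule is the closer of the two.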